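Six atoms make up the ring in which the bonds change at the saddle point of the step `C/[CH:9]=[CH:2]/[CH:8]=[CH2:1].Fc1cc(F)cc([CH:3]=[O:7])c1>>C[C@@H:9]1[CH:2]=[CH:8][CH2:1][C@@H:3](c2cc(F)cc(F)c2)[O:7]1`: C1, C8, C2 and C9 of the diene chain, and C3 and O7 of the aldehyde group. The step drawn here, read from left to right, is a hetero-Diels-Alder reaction of a diene with a heterodienophile. The transition state is exo. The diene `[CH2:1]=[CH:8]/[CH:2]=[CH:9]/C` carries a methyl group on C9 and ends in a methylene group at C1. The aldehyde `[O:7]=[CH:3]c1cc(F)cc(F)c1` has its carbonyl group, C3 and O7, on a phenyl ring that bears two fluorine atoms. Two bonds form: C1-C3 joins the methylene end of the diene to the carbonyl carbon, and C9-O7 closes the ring at the methyl-bearing end. In the same step C1-C8 drops to a single bond, C2-C9 drops to a single bond, C8-C2 rises to a double bond and C3-O7 drops to a single bond. The product `C[C@@H:9]1[CH:2]=[CH:8][CH2:1][C@@H:3](c2cc(F)cc(F)c2)[O:7]1` is a ring of six atoms, with O7 between C3 and C9, the methyl group on C9 and the difluorophenyl group on C3.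

The saddle point and the minima on both sides were optimised at B3LYP-D3(BJ)/def2-SVP in gas phase. Two other levels, B3LYP/def2-SVP and B3LYP-D3(BJ)/def2-TZVP, are single points on those structures. How far does the barrier of this step differ from level to level? How high is it at each one? And what of the reaction energy? The level is B3LYP-D3(BJ)/def2-SVP in the gas phase, the energies are given in electronic energy and a barrier is counted from the separated molecules, unless something else is named. The comparison that keeps the basis set comes next: set against B3LYP-D3(BJ)/def2-SVP, B3LYP/def2-SVP//B3LYP-D3(BJ)/def2-SVP raises the barrier, counted from the separated molecules, by 8.8 kcal/mol; both barriers are in electronic energy in the gas phase. The comparison that keeps the functional and changes the basis set completes the account of the shifts: set against B3LYP-D3(BJ)/def2-SVP, B3LYP-D3(BJ)/def2-TZVP//B3LYP-D3(BJ)/def2-SVP raises the barrier, counted from the separated molecules, by 3.3 kcal/mol; both barriers are in electronic energy in the gas phase. As for the barriers themselves, keeping the structures of the saddle point and of the minima on both sides as B3LYP-D3(BJ)/def2-SVP gave them, the barrier in electronic energy above the separated molecules in the gas phase is 17.8 kcal/mol at B3LYP-D3(BJ)/def2-SVP, 26.6 kcal/mol at B3LYP/def2-SVP and 21.1 kcal/mol at B3LYP-D3(BJ)/def2-TZVP.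

The two ends of the step remain, the product set against the separate reactants. For these minima the optimisation level yields a -23.3 kcal/mol reaction energy in electronic energy between the separate, relaxed molecules of the two sides at B3LYP-D3(BJ)/def2-SVP in the gas phase. The single point with the same basis set yields a -15.9 kcal/mol reaction energy in electronic energy between the separate, relaxed molecules of the two sides at B3LYP/def2-SVP//B3LYP-D3(BJ)/def2-SVP in the gas phase. The single point with the other basis set yields a -16.9 kcal/mol reaction energy in electronic energy between the separate, relaxed molecules of the two sides at B3LYP-D3(BJ)/def2-TZVP//B3LYP-D3(BJ)/def2-SVP in the gas phase. Outside that comparison, ωB97M-V/def2-TZVP, which benchmarks usually find more accurate, gives this step a barrier of 22.4 kcal/mol and a reaction energy of -25.9 kcal/mol on the same geometries.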